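What can be read off the drawing before any number is asked for? The reactant `C[C:7](CO)([CH:5]=[C:1]=[O:8])[NH2:4]` has a saturated carbon, C7, that carries four different things: a methyl group, a hydroxymethyl group, the amino nitrogen N4 and the carbon C5. C5 bears one hydrogen and is doubly bonded to C1, which in turn is doubly bonded to O8, so C5, C1 and O8 make up a ketene unit. The product `C/[C:7](CO)=[CH:5]\[C:1](=[O:8])[NH2:4]` has N4 on C1. Two bonds must therefore change as drawn: C1-N4 forms and C7-N4 breaks. C7-C5 rises to a double bond, and C1-C5 drops to a single bond. The atoms N4, C7, C5 and C1 make a ring of four atoms at the transition state.

What would one guess from this alone? The forecaster reasoned that the central ketene carbon is strongly electrophilic, so the new bond to nitrogen should go ahead. It reasoned that the old bond from nitrogen to the fully substituted carbon is strong and would let go only once nitrogen had committed to its new partner. The forecaster pictured a stretched region with nitrogen bonded to both carbons, so that the path would run in two stages. It expected a large driving force to pull the transition state toward the reactant side, but it thought that the distortion of the four-membered arrangement and the cleavage of a strong bond would push it back, so it guessed a central transition state. The barrier was expected to weigh the cost of the four-centre ring and of the cleavage against the reactivity of the ketene toward the amine.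

Two conventions have to be fixed before any of this can be tested. For the energies, the level is B3LYP-D3(BJ)/def2-SVP in the gas phase and the energies are given in electronic energy, unless something else is named; a barrier is counted from the minimum at the reactant end of the path. For the bonds, by bond order is meant the Wiberg bond order in the IAO basis.

Where is the top of the path, and how do the two bonds to nitrogen stand there? The calculation finds that 66% into the stretch of the path in which the bonds change, the electronic energy at B3LYP-D3(BJ)/def2-SVP in the gas phase stands at 35.3 kcal/mol above the minimum at the reactant end of the path; C1-N4 is 1.52 Å long (bond order 0.87), C7-N4 is 2.02 Å long (0.46). On its position: the blind forecast that the transition state would be central does not hold: judged by how far the bond changes have come, the transition state is late.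

Which bond to nitrogen moves ahead of the other? On the sequence: the forecast that C1-N4 would change before C7-N4 along the path holds: along the path C7-N4 lags behind C1-N4. Does that gap split the path into parts? On the shape: the forecast that the path would run in two stages does not hold: the path has a single stage.

What remains to look at is the end of the stretch, where nitrogen should have only one carbon partner left. There the calculation finds that 100% into the stretch of the path in which the bonds change, the electronic energy at B3LYP-D3(BJ)/def2-SVP in the gas phase stands at 14.4 kcal/mol above the minimum at the reactant end of the path; C1-N4 is 1.41 Å long (bond order 1.11), C7-N4 is 2.49 Å long (0.05).

How high is the climb, then? The path's own answer is a barrier of 35.3 kcal/mol in electronic energy above the minimum at the reactant end of the path at B3LYP-D3(BJ)/def2-SVP in the gas phase. Single-point energies on the same geometries give a barrier of 39.3 kcal/mol in electronic energy above the minimum at the reactant end of the path at ωB97M-V/def2-TZVP//B3LYP-D3(BJ)/def2-SVP in the gas phase. On the height: the blind forecast of 32.0 kcal/mol for the barrier in electronic energy above the minimum at the reactant end of the path at B3LYP-D3(BJ)/def2-SVP in the gas phase came out 3.3 kcal/mol too low.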